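`[CH:6]#[N+:8][CH2-:9].CCS[CH:7]=[CH2:1]`

Two bonds form, C6-C1 from the terminal methine carbon of the three-atom partner to the methylene end of the vinyl group, and C9-C7 from that partner's methylene carbon to the sulfur-bearing carbon of the vinyl group; none breaks outright, and C1-C7 drops to a single bond. The whole reaction as drawn is `[CH:6]#[N+:8][CH2-:9].CCS[CH:7]=[CH2:1]>>CCS[C@@H:7]1[CH2:9][N:8]=[CH:6][CH2:1]1`. One partner is `[CH:6]#[N+:8][CH2-:9]`, a chain of three heavy atoms. C6 carries one hydrogen and is joined to N8 by a triple bond, N8 carries the formal positive charge, and C9, a methylene end, carries the formal negative charge. These three atoms bear hydrogen and no other substituent. The other partner, `CCS[CH:7]=[CH2:1]`, is ethyl vinyl sulfide. Its sulfur sits on C7, so C7 is the substituted carbon of the double bond, with one hydrogen, and C1 is the unsubstituted end, with two. The product, `CCS[C@@H:7]1[CH2:9][N:8]=[CH:6][CH2:1]1`, is a cyclic imine, a five-membered ring of four carbons and one nitrogen. Read round the ring, the atoms run C7, C9, N8, C6, C1 and back to C7. N8 and C6 are joined there by a double bond, and the product is drawn neutral, with the formal charges of the three-atom partner gone. The ethylthio group ends up on C7, a ring carbon flanked by the methylene carbons C9 and C1, and C7 is a stereocentre with one configuration drawn. C9 stands between C7 and the ring nitrogen. C1 stands between C7 and the imine carbon C6, which keeps its one hydrogen. This reaction's class has a card, which rests on 30 reactions of our own computing; each is, as drawn, a 1,3-dipolar cycloaddition of a nitrile ylide to an alkene, and has a path that joins its two ends; all of them are computed here along the path that bonds the substituted carbon of the alkene to the ylide carbon of the dipole, and pair a nitrile ylide with a 1,1-disubstituted alkene or a monosubstituted alkene. At ωB97M-V/def2-TZVP//B3LYP-D3(BJ)/def2-SVP in the gas phase, all energies are electronic; a barrier counts from the separated molecules. Eight of ten barriers of the card lie between -1.1 kcal/mol and 11.5 kcal/mol; the median is 5.5 kcal/mol. With each member left out in turn, the median of the others misses its barrier by 4.8 kcal/mol on the mean and comes within two kcal/mol for 17% of them. Made without this reaction, the estimate is 5.0 kcal/mol. The barrier from the calculation itself is 6.0 kcal/mol. That lies inside the span of the card's middle eight tenths. The estimate is 1.0 kcal/mol too low; this miss is smaller than the card's mean error, 4.8 kcal/mol. At the saddle point, C6-C1 measures 2.30 Å to 2.39 Å in eight of ten of the card's reactions, 2.34 Å by the card's estimate and 2.35 Å in the calculation; C9-C7 measures 2.47 Å to 2.79 Å in eight of ten of the card's reactions, 2.59 Å by the card's estimate and 2.54 Å in the calculation. Judged by how far the bond changes have come, the transition state is early.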